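The bonds to make and the bonds to break can be read off the reaction as drawn: `CC(=O)[C:2]#[N+:3][N-:7]C.Fc1cc(F)cc([C:9]#[N:8])c1>>CC(=O)[c:2]1[n:3][n:7](C)[c:9](-c2cc(F)cc(F)c2)[n:8]1`. As drawn, from left to right, this step is a 1,3-dipolar cycloaddition of a nitrile imine to a nitrile. Two bonds have to be made, C2-N8 and N7-C9, and none has to be broken outright. On the left stand two neutral molecules. The nitrile imine carries formal charges as drawn: plus on N3, minus on N7. Its chain runs from C2 through N3 to N7, with C2 triple-bonded to N3 and N3 singly bonded to N7. C2 bears an acetyl group, N7 bears a methyl group, and N3, in the middle, bears no substituent. The partner is an aryl nitrile: C9 is triple-bonded to N8 and also attached to a benzene ring that has fluorine at both positions meta to it. N8 bears nothing beyond C9. The pairing runs end to end: C2, the acetyl-bearing carbon, joins N8 of the nitrile, and N7, the methyl-bearing nitrogen, joins C9, the aryl-bearing carbon. C2-N3 and N8-C9 stay as links between the same atoms; each is drawn as a triple bond on the left and as a ring bond on the right. The fluorines and the carbonyl of the acetyl group stand outside the bonds that change. The product is a neutral triazole with a five-membered ring. The two new bonds close that ring, and the formal charges are gone. Gas phase, electronic energies, barriers from the separated molecules; the geometries come from B3LYP-D3(BJ)/def2-SVP. This step's barrier is 2.0 kcal/mol at B3LYP-D3(BJ)/def2-SVP and 6.1 kcal/mol at B3LYP-D3(BJ)/def2-TZVP: it moves by +4.1 kcal/mol. For that change the class's median is +3.3 kcal/mol over 32 steps computed alike; eight of ten lie between +2.6 kcal/mol and +4.2 kcal/mol; this step lies inside that span. In eight of ten or more of these steps the class's median, added to the barrier at B3LYP-D3(BJ)/def2-SVP, gave the barrier at B3LYP-D3(BJ)/def2-TZVP to within 0.9 kcal/mol: on a next step of the class computed alike allow for that much. On this step itself 2.0 kcal/mol with the median added gives 5.3 kcal/mol, 0.8 kcal/mol from the 6.1 kcal/mol at B3LYP-D3(BJ)/def2-TZVP: within that allowance; with nothing added the two barriers lie 4.1 kcal/mol apart; this step is itself among the 32 steps counted.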